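`C=[C:9]1[C:1](C)=[C:8](O)O[CH2:6]1`

Look at the ring of reacting atoms at the saddle point: C6, C8, C1 and C9, four atoms in all. Every bond that changes in this step lies between members of that set. Here is the step as drawn: `C=[C:9]1[C:1](C)=[C:8](O)O[CH2:6]1>>C=[C:9]=[C:1](C)[C@@:8]1(O)O[CH2:6]1`.

Where do you start? With the reactant `C=[C:9]1[CH2:6]O[C:8](O)=[C:1]1C`. Its drawn ring has five members: C9, C1, C8, an oxygen, and the methylene carbon C6. C9 carries a methylene group outside the ring, C1 carries a methyl group, and C8 carries a hydroxyl group.

What must happen to reach `C=[C:9]=[C:1](C)[C@:8]1(O)[CH2:6]O1`? C6-C9 breaks, which opens the ring of five. C6-C8 forms, and with the oxygen that already joins C6 and C8 you get a ring of three. C8-C1 drops to a single bond. C1-C9 rises to a double bond, so C9 now holds two double bonds in a row, one to C1 and one to its outer methylene group. The carbon C6 has moved from C9 to C8, while its oxygen stays attached throughout.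

Now you need an energy, and an energy needs a convention. Let me fix it once: what follows is electronic energy at B3LYP-D3(BJ)/def2-SVP in the gas phase wherever nothing else is named, with each barrier counted from the minimum at the reactant end of the path. The saddle point and the minima on both sides of it were optimised at B3LYP-D3(BJ)/def2-SVP; every other level you meet is a single point on those geometries.

How high is the barrier for moving C6 across, and what does each level make of it? In the calculation, on the geometries optimised at B3LYP-D3(BJ)/def2-SVP, the saddle point's and those of the minima on both sides, the barrier in electronic energy above the minimum at the reactant end of the path in the gas phase comes to 91.3 kcal/mol at B3LYP-D3(BJ)/def2-SVP, 92.3 kcal/mol at M06-2X/def2-TZVP and 92.3 kcal/mol at ωB97M-V/def2-TZVP.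

And the shift against the geometry's own level? Take the next level by name: in electronic energy in the gas phase, the change from B3LYP-D3(BJ)/def2-SVP to M06-2X/def2-TZVP//B3LYP-D3(BJ)/def2-SVP moves the barrier, counted from the minimum at the reactant end of the path, by 1.0 kcal/mol, which counts as about the same.

What about the energy between the two ends of the path? The geometry's own level gives a 45.6 kcal/mol reaction energy in electronic energy between the minima at the two ends of the path at B3LYP-D3(BJ)/def2-SVP in the gas phase. Next on the same geometries comes a 40.7 kcal/mol reaction energy in electronic energy between the minima at the two ends of the path at M06-2X/def2-TZVP//B3LYP-D3(BJ)/def2-SVP in the gas phase. The third level yields a 41.6 kcal/mol reaction energy in electronic energy between the minima at the two ends of the path at ωB97M-V/def2-TZVP//B3LYP-D3(BJ)/def2-SVP in the gas phase.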